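How close can a forecast from the bare structures come to the calculated barrier and bond lengths of this step?

The forecaster could see the structures, the bonds that change, the level, the medium and what was asked, and it could see no number of the calculation. So let us begin where it began, with the drawing. The step is `[CH2:8]=[NH+:1][CH2-:9].COC(=O)C[C:6]#[C:7]C>>COC(=O)C[C:6]1=[C:7](C)[CH2:8][NH:1][CH2:9]1`. The step drawn here, read from left to right, is a 1,3-dipolar cycloaddition of an azomethine ylide to an alkyne. Partner A is `[CH2:8]=[NH+:1][CH2-:9]`, which bears N1, C8 and C9, and partner B is `C[C:7]#[C:6]CC(=O)OC`, which bears C6 and C7.

Now read the drawing slowly. In partner A, N1 stands between the two carbon ends, C8 is doubly bonded to N1, and C9 carries the formal negative charge. In partner B, C6 and C7 are joined by the triple bond. C7 bears a methyl group, and C6 bears a methylene group that leads on to the ester group. Two bonds form, C8-C7 and C9-C6, and they close a five-membered ring. The triple bond between C6 and C7 becomes the double bond of that ring, and the double bond between C8 and N1 becomes a single bond.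

From there the forecaster had to reason. The forecaster thought that partner A would be a very electron-rich dipole and would donate into the triple bond of partner B. It reasoned that neither the methyl group nor the ester-bearing methylene would conjugate with that triple bond. It concluded that partner B would act as an essentially unactivated alkyne, and it expected the barrier to stay above that of an alkyne conjugated to its ester. The forecaster inferred a definite figure for the barrier from this.

For the forming bonds, the forecaster reasoned that a symmetric partner A should give two lengths close to each other. It expected C8-C7 to be marginally longer than C9-C6, since it pictured C7 as the more electron-rich carbon and C6 as the carbon beside the withdrawing ester-bearing methylene. It reasoned that a strongly exothermic addition of a reactive dipole should reach the saddle point with both new bonds still long, and it concluded that the transition state would be early.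

Now to the calculation, starting with its terms: here the level is M06-2X/def2-TZVP//B3LYP-D3(BJ)/def2-SVP in the gas phase, energies are told in electronic energy and a barrier is measured from the separated molecules, save where something else is named. The height you asked about comes first, and four methods can speak to it. The barrier in electronic energy above the separated molecules in the gas phase, always with the saddle point and the minima on both sides as optimised at B3LYP-D3(BJ)/def2-SVP, comes to 6.7 kcal/mol at B3LYP/6-31G(d), 2.2 kcal/mol at PBE0-D3(BJ)/def2-TZVP, 4.0 kcal/mol at ωB97X-D/6-311+G(d,p) and 3.8 kcal/mol at M06-2X/def2-TZVP. The blind forecast of 11.0 kcal/mol for the barrier in electronic energy above the separated molecules at M06-2X/def2-TZVP//B3LYP-D3(BJ)/def2-SVP in the gas phase was 7.2 kcal/mol too high.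

The step as a whole comes with a reaction energy of -82.6 kcal/mol between the separate, relaxed molecules of the two sides, in electronic energy at M06-2X/def2-TZVP//B3LYP-D3(BJ)/def2-SVP in the gas phase. Next, look at what the climb is made of. The electronic distortion energy of partner B at B3LYP-D3(BJ)/def2-SVP in the gas phase, 7.8 kcal/mol, is larger than that of partner A, 4.3 kcal/mol. Against that cost stands an electronic interaction energy of -10.6 kcal/mol between the two distorted partners at the transition state at B3LYP-D3(BJ)/def2-SVP in the gas phase.

Then we can go to the geometry of the saddle point, one new bond at a time. The optimised structure has C8-C7 measuring 2.52 Å at the transition state. The forecast of 2.32 Å for C8-C7 was 0.20 Å too short. The other forming bond appears with C9-C6 measuring 2.53 Å. The forecast of 2.28 Å for C9-C6 was 0.25 Å too short. For scale, the finished ring has C8-C7 measuring 1.52 Å at the product end of the path and C9-C6 measuring 1.51 Å.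

Lengths are one measure of how far the new bonds have come, and bond orders are another. By bond order is meant the Wiberg bond order in the IAO basis, by charge the IAO charge, at B3LYP-D3(BJ)/def2-SVP. The saddle point carries a bond order of 0.19 for C8-C7 at the transition state and a bond order of 0.19 for C9-C6. In partner B the calculation has a bond order of 2.59 for C7-C6. In partner A it has a bond order of 1.36 for C8-N1 and a bond order of 1.36 for N1-C9. The two forming bonds have made 19% of their change in bond order on average. The path has a single stage. The blind forecast that the transition state would be early holds: the transition state is early.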